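Student: In `CCC(=O)[C:2]#[C:5][CH2:7][O:4][CH:1]=[CH2:6]>>CCC(=O)[C:2]([CH2:6][CH:1]=[O:4])=[C:5]=[CH2:7]`, which bonds change, and how high is the barrier?

Tutor: C6-C2 has to be made and O4-C7 has to be broken. Those are the two bonds that appear and vanish outright; four other bonds between the reacting atoms change their order. The step drawn here, read from left to right, is a propargyl Claisen-type [3,3]-sigmatropic rearrangement to an allene.

Let us read the reactant along its chain. C6 is a methylene end with two hydrogens, double-bonded to C1, which carries one hydrogen and is joined to O4. This makes C1 and C6 a vinyl group on oxygen. O4 is also bonded to the methylene carbon C7, and C7 is joined to C5. C5 and C2 are the two carbons of the triple bond, and C2 bears the carbonyl carbon of a ketone with an ethyl group on its other side. The chain of reacting atoms therefore runs C6, C1, O4, C7, C5, C2, and its two ends are the atoms that become bonded. The ketone and its ethyl group carry no labels, and none of their bonds change.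

In the same step, C1-O4 rises to a double bond, C7-C5 rises to a double bond, C6-C1 drops to a single bond, and C5-C2 drops to a double bond. At the saddle point the six atoms C1, C6, C2, C5, C7 and O4 form a ring.

What is new in the product `[CH2:7]=[C:5]=[C:2]([CH2:6][CH:1]=[O:4])C(=O)CC` is an aldehyde at C1, which keeps its one hydrogen and is linked through the methylene carbon C6 to C2. C2 keeps the ketone and now belongs to an allene, with C5 as its middle carbon and C7 as its methylene end.

Barriers from the reactant at its lowest located minimum, in electronic energy, in the gas phase, on geometries optimised at B3LYP-D3(BJ)/def2-SVP. 23.0 kcal/mol at B3LYP-D3(BJ)/def2-SVP, 24.0 kcal/mol at B3LYP-D3(BJ)/def2-TZVP: this step's barrier moves by +1.0 kcal/mol between the two. The class's own record, 112 steps computed alike: a median move of -1.1 kcal/mol, eight of ten from -1.8 kcal/mol to +0.3 kcal/mol: this step lies over the upper end of that span. What to allow for on a next step of this class computed alike: 1.4 kcal/mol around the barrier at B3LYP-D3(BJ)/def2-SVP with the class's median added, as in eight of ten or more of these steps. On this step itself 23.0 kcal/mol with the median added gives 21.9 kcal/mol, 2.1 kcal/mol from the 24.0 kcal/mol at B3LYP-D3(BJ)/def2-TZVP: outside that allowance; without the median added the miss is 1.0 kcal/mol; this step is itself among the 112 steps counted.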